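`c1cc(-c2ccoc2)[n:9][c:7]([N:6]=[N+:8]=[N-:1])c1>>c1cc(-c2ccoc2)[n:9]2[n:1][n:8][n:6][c:7]2c1`

`Fc1cccc(-c2ccc[c:7]([N:6]=[N+:8]=[N-:1])[n:9]2)c1>>Fc1cccc(-c2ccc[c:7]3[n:6][n:8][n:1][n:9]23)c1`

Each of the two reactions drawn here, read from left to right, is an azide-tetrazole ring closure.

The single change between the two structures is the ring carried by the pyridine. The 3-furyl member has a furan ring there, a five-membered ring with one oxygen, attached through a carbon that is not bonded to that oxygen. The 3-fluorophenyl member has a benzene ring there, with fluorine meta to the bond that joins it to the pyridine.

The rest of the drawing is common to both. Each reactant is a pyridine with ring nitrogen N9 and an azide group on C7, a ring carbon bonded to N9. The azide chain runs N6, N8, N1: N6 sits on C7, N8 carries the positive formal charge, and N1, at the free end, carries the negative one.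

In both reactions one bond forms, N9-N1, joining the ring nitrogen to the end of the chain. No bond breaks as drawn, and the chain keeps its atoms in the same sequence.

The changed group sits on the other ring carbon bonded to N9, so it stands next to an atom that gains a bond. None of its own atoms gains or loses one.

Each product has a five-membered tetrazole ring, four nitrogens and one carbon, fused to the six-membered pyridine ring. It is drawn with no formal charges, and the changed group stays on its carbon.

The energies at both levels rest on the geometries optimised at B3LYP-D3(BJ)/def2-SVP; both members' barriers are counted from the reactant at its lowest located minimum; two barriers that lie 1.0 kcal/mol or less apart count as too close to call; electronic energy and the gas phase apply to every barrier here.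

The 3-furyl member's barrier stands at 20.7 kcal/mol and the 3-fluorophenyl member's at 22.0 kcal/mol at B3LYP/def2-SVP: the two lie 1.3 kcal/mol apart, and the 3-furyl member has the lower barrier.

At B3LYP-D3(BJ)/def2-SVP, the 3-furyl member has a barrier of 19.6 kcal/mol and the 3-fluorophenyl member one of 20.9 kcal/mol; between the two lies a gap of 1.3 kcal/mol, the 3-furyl member being the lower.

The change from B3LYP/def2-SVP to B3LYP-D3(BJ)/def2-SVP moves the 3-furyl member's barrier by -1.1 kcal/mol and the 3-fluorophenyl member's by -1.1 kcal/mol: taken as the 3-fluorophenyl member's barrier less the 3-furyl member's, the gap is +1.3 kcal/mol before the change and after, the same to the tenth.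

Among 424 counted pairs that 368 reactions of the class form, 0.6 kcal/mol is the median size of a barrier's move and 0.1 kcal/mol that of a gap's; eight of ten gaps move by 0.1 kcal/mol or less; 86 of the pairs have a gap that is called at B3LYP/def2-SVP: at B3LYP-D3(BJ)/def2-SVP the order is kept in 79 of these, turned round in none and too close to call in 7; the count takes in this pair too.

As for a further pair of this class, the gap at B3LYP-D3(BJ)/def2-SVP is usually found within 0.1 kcal/mol of the gap at B3LYP/def2-SVP; a barrier by itself moves by 0.6 kcal/mol in the median, at least twice as far as a gap (0.1 kcal/mol); how true either level is lies outside these numbers.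

This pair's own move of the gap, 0.0 kcal/mol, lies within the 0.1 kcal/mol that covers eight cases of ten; the pair's order holds: the 3-furyl member has the lower barrier at B3LYP/def2-SVP and at B3LYP-D3(BJ)/def2-SVP.

How often such an estimate holds was counted on some computed cases of the class; for further cases it may hold less often.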